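Hydrogen member: `O=[S@@:8]1[CH2:9][CH:3]=[CH:6][CH2:2][O:4]1>>O=[S:8]=[O:4].[CH2:9]=[CH:3][CH:6]=[CH2:2]`. 4-chlorophenyl member: `O=[S@:8]1[CH2:9][C:3](c2ccc(Cl)cc2)=[CH:6][CH2:2][O:4]1>>O=[S:8]=[O:4].Clc1ccc([C:3](=[CH2:9])[CH:6]=[CH2:2])cc1`. Taken from left to right as drawn, each of the two reactions is a retro-hetero-Diels-Alder loss of sulfur dioxide from a sultine to a diene.

The single change between the two: where the hydrogen member has a hydrogen on C3, the 4-chlorophenyl member has a 4-chlorophenyl group. Now the two ends, once for both. Left-hand side: one molecule, a six-membered ring running S8, C9, C3, C6, C2, O4 and back to S8, with C3-C6 drawn as a double bond and a second oxygen on S8 outside the ring. Right-hand side: two molecules, sulfur dioxide and an open-chain diene with the carbon chain C9, C3, C6, C2. Gone on the right: C9-S8 and C2-O4, and with them the ring. No new connection between atoms appears, but the drawn bond types change: C9-C3 rises to a double bond, C6-C2 rises to a double bond, O4-S8 rises to a double bond, and C3-C6 drops to a single bond. The changed group sits directly on C3, an atom whose bonds change, on both sides: on the left on a ring carbon of the C3-C6 double bond, on the right on an inner carbon of the diene, at the C9-C3 double bond. Its chlorine stands on the aryl ring, opposite the point of attachment.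

Which member has the lower, that is the more negative, reaction energy is said only for differences above 1.0 kcal/mol; neither the kind of energy nor the level changes: each number is an electronic reaction energy at B3LYP-D3(BJ)/def2-SVP; the four numbers rest on the structures optimised in the gas phase; a reaction energy is, for both members, the difference between the separate, relaxed molecules of the two sides, left-hand side subtracted from right-hand side. The reaction energies in the gas phase are 14.4 kcal/mol (the hydrogen member) and 16.4 kcal/mol (the 4-chlorophenyl member): a difference of 2.0 kcal/mol, and the hydrogen member lies lower. In a conductor-like polarizable continuum model of acetonitrile the hydrogen member shows a reaction energy of 15.5 kcal/mol, the 4-chlorophenyl member one of 18.0 kcal/mol; the difference comes to 2.5 kcal/mol, and the lower value belongs to the hydrogen member. The difference, the 4-chlorophenyl member's reaction energy less the hydrogen member's, is what a formal exchange would cost or give: the 4-chlorophenyl member's reaction forwards together with the hydrogen member's backwards. As the medium changes, the hydrogen member's reaction energy shifts by +1.1 kcal/mol, the 4-chlorophenyl member's by +1.6 kcal/mol; with its sign, the difference is +2.0 kcal/mol before and +2.5 kcal/mol after the change, 0.5 kcal/mol apart. From 266 reactions of this class 306 pairs were formed and counted: the median sizes are 0.6 kcal/mol for the shift of a reaction energy and 0.3 kcal/mol for the change of a difference; in eight pairs out of ten the change stays at 0.7 kcal/mol or less; a lower member is named in the gas phase in 159 pairs; in the conductor-like model of acetonitrile that member stays lower in 140, gives way in none, and the call is too close in 19; the pairs counted for the class include this pair. Looking ahead to the next pair of this class, the difference in the conductor-like model of acetonitrile can be put equal to the one in the gas phase, a rule that is off by 0.7 kcal/mol or less eight times out of ten; in 140 of the 159 ranked pairs the lower member stays the same; single reaction energies are shifted at least twice as much, 0.6 kcal/mol against 0.3 kcal/mol in the median; the counts compare one setting with the other and give no verdict on the continuum model. This pair's own difference changes by 0.5 kcal/mol between the two settings, within the rule's 0.7 kcal/mol; and the hydrogen member keeps the lower reaction energy from the gas phase to the conductor-like model of acetonitrile.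

How often such an estimate holds was counted on some computed cases of the class; for further cases it may hold less often.

Oxidised sulfur needs a larger basis than def2-SVP. With the geometries unchanged, a better level, ωB97M-V/def2-TZVP, gives gas-phase reaction energies of +8.8 kcal/mol for the hydrogen member and +9.8 kcal/mol for the 4-chlorophenyl member. By those values the two reaction energies are too close to rank.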